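Notes to self, the step to remember: `Cc1[c:7]([cH:1][c:4](N(C(=O)Nc2ncc(s2)Cl)CC2CCCC2)cc1)Cl.F[C:6](F)F>>F[C:6](F)([C@@H:1]1[C:7](=C(C)C=C[C:4]1N(CC1CCCC1)C(Nc1sc(cn1)Cl)=O)Cl)F`. On seeing these structures the forecaster thought that a strongly electrophilic carbon radical would add to a ring carbon and turn C1 from flat to tetrahedral. The step is an addition of a small carbon radical to a ring carbon of a six-membered aromatic ring. The substrate carries the urea nitrogen on C4, a chlorine on C7 and a methyl group on the ring carbon next to C7. C1 is the ring carbon with a hydrogen between C4 and C7, and C6 is the carbon of the trifluoromethyl radical.

The forecaster reasoned that the ring would lose its aromatic character but that the strong new bond would make the step clearly exothermic. That should mean an early transition state. The forecaster assumed that the radical would add quickly even to plain benzene, and it used benzene as the yardstick. The urea nitrogen next to C1 was expected to donate into the ring only in part, since its lone pair would be shared with the carbonyl group. That donation should stabilise a polar transition state, and the nitrogen should also help the radical formed at C4. The methyl group should add a small extra donation. Against this the forecaster judged that the place of C1 between the nitrogen and the chlorine would cost something. The inductive pull of the chlorine should cost something too. The forecaster thought that an approach from above the ring face would keep the penalty modest. It concluded that these effects would nearly cancel and that the barrier would lie close to that of benzene or slightly below it. An early transition state should leave the forming C1-C6 bond long, with slight pyramidalisation at C1 and only modest bond formation.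

On to the calculation. For everything below, values are gas-phase electronic energy, measured from the isolated molecules. OrbMol v2 (a neural network potential) provided both geometries and energies.

How high is the addition? The computation returns a barrier of 4.1 kcal/mol. The blind guess of 3.5 kcal/mol for the barrier came out 0.6 kcal/mol too low. Next comes a reaction energy of -21.7 kcal/mol between the isolated, relaxed molecules of both sides. The barrier belongs to one starting conformer.

Now the geometry. As drawn, C4-C1 and C1-C7 drop to single bonds in the product. Set side by side, the pictures of the first ring bond show C4-C1 of length 1.39 Å at the path's reactant end, C4-C1 at 1.42 Å in the transition structure and C4-C1 at 1.51 Å at the product end of the path. The second ring bond has a C1-C7 separation of 1.38 Å at the reactant end of the path, C1-C7 at 1.41 Å at the saddle point and C1-C7 at 1.50 Å at the path's end. Then comes the new bond, with C1-C6 of length 1.54 Å at the end of the path and C1-C6 at 2.18 Å at the saddle point. The forecast of 2.32 Å for C1-C6 proved 0.14 Å too long. The potential was fitted to ωB97M-V with def2-TZVPD. To match DFT on steps of this kind, the energy of the separated reactants was raised by four tenths of a kcal/mol.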